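Look at the two molecules as drawn, and begin with what sits on the atoms that react. In `[BH3-:5][NH3+:7]`, B5 and N7 are bonded to each other, B5 carries H5 and N7 carries H7. In `C[C:6](=[O:8])c1ccoc1`, C6 bears O8, a methyl group and a five-membered ring that holds one oxygen.

What has to happen? You can read that off both sides of the arrow: H7-O8 and H5-C6 form, H7-N7 and B5-H5 break, and C6-O8 drops to a single bond. The step drawn here, read from left to right, is a transfer of two hydrogens from an amine borane to a carbonyl group.

The saddle point of this step and the minima on both sides were optimised at B3LYP-D3(BJ)/def2-SVP, and every other level here is a single point on those geometries. What, then, is open? How high is the barrier at each level, what does the reaction energy come to, and how far does each barrier stand from the one at the level of the geometry?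

The level is B3LYP-D3(BJ)/def2-SVP in the gas phase and the energies are given in electronic energy, unless something else is named; a barrier is counted from the separated molecules. Where do you start? With the level of the geometry, where the calculation gives a barrier of 3.7 kcal/mol in electronic energy above the separated molecules at B3LYP-D3(BJ)/def2-SVP in the gas phase. Now take the single point whose name differs in the basis set alone, which brings a barrier of 6.9 kcal/mol in electronic energy above the separated molecules at B3LYP-D3(BJ)/6-31G(d)//B3LYP-D3(BJ)/def2-SVP in the gas phase. The next name in line carries another functional and another basis set, and there you find a barrier of 6.1 kcal/mol in electronic energy above the separated molecules at M06-2X/6-311+G(d,p)//B3LYP-D3(BJ)/def2-SVP in the gas phase. The remaining single point has a barrier of 7.7 kcal/mol in electronic energy above the separated molecules at ωB97X-D/6-311+G(d,p)//B3LYP-D3(BJ)/def2-SVP in the gas phase.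

Now the reaction energies, in the same order. You begin with a -14.6 kcal/mol reaction energy in electronic energy between the separate, relaxed molecules of the two sides at B3LYP-D3(BJ)/def2-SVP in the gas phase. Next stands a -11.6 kcal/mol reaction energy in electronic energy between the separate, relaxed molecules of the two sides at B3LYP-D3(BJ)/6-31G(d)//B3LYP-D3(BJ)/def2-SVP in the gas phase. The third entry is a -20.1 kcal/mol reaction energy in electronic energy between the separate, relaxed molecules of the two sides at M06-2X/6-311+G(d,p)//B3LYP-D3(BJ)/def2-SVP in the gas phase. The fourth is a -17.7 kcal/mol reaction energy in electronic energy between the separate, relaxed molecules of the two sides at ωB97X-D/6-311+G(d,p)//B3LYP-D3(BJ)/def2-SVP in the gas phase.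

And the shifts of the barrier? Go through the single points once more, one at a time. In electronic energy in the gas phase, the change from B3LYP-D3(BJ)/def2-SVP to B3LYP-D3(BJ)/6-31G(d)//B3LYP-D3(BJ)/def2-SVP raises the barrier, counted from the separated molecules, by 3.1 kcal/mol. Next, in electronic energy in the gas phase, the change from B3LYP-D3(BJ)/def2-SVP to M06-2X/6-311+G(d,p)//B3LYP-D3(BJ)/def2-SVP raises the barrier, counted from the separated molecules, by 2.4 kcal/mol. Finally, in electronic energy in the gas phase, the change from B3LYP-D3(BJ)/def2-SVP to ωB97X-D/6-311+G(d,p)//B3LYP-D3(BJ)/def2-SVP raises the barrier, counted from the separated molecules, by 3.9 kcal/mol.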